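`FC(F)(F)/[CH:8]=[CH:7]/[CH:4]=[CH2:2].Brc1ccc(C[CH:3]=[O:5])cc1`

Start with what sits on the reacting atoms. C8 carries the trifluoromethyl group, and C2 at the other end of the four-carbon chain is a bare methylene end. C3 is the aldehyde carbon, double-bonded to O5, and it carries a benzyl group whose ring bears a bromine. The reaction as drawn is `FC(F)(F)/[CH:8]=[CH:7]/[CH:4]=[CH2:2].Brc1ccc(C[CH:3]=[O:5])cc1>>FC(F)(F)[C@@H:8]1[CH:7]=[CH:4][CH2:2][C@H:3](Cc2ccc(Br)cc2)[O:5]1`.

As drawn, from left to right, this step is a hetero-Diels-Alder reaction of a diene with a heterodienophile.

Reading the drawing, C2-C3 forms and C8-O5 forms, closing a six-membered ring that contains O5. C3-O5 drops to a single bond, C2-C4 and C7-C8 each drop to a single bond, and C4-C7 rises to a double bond.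

The forecaster judged this pairing to be poor. It reasoned that the trifluoromethyl group would pull density out of the diene and make it a weaker donor toward the carbonyl. The forecaster thought the aldehyde would get no strong push from its saturated benzyl group. The forecaster expected a concerted barrier raised by this mismatch and by the lack of any Lewis acid.

The forecaster reasoned that two pi bonds would give way to two sigma bonds. It expected a release of energy from that exchange. It thought a strong carbonyl pi bond would trim the gain. The forecaster argued that the trifluoromethyl group beside the ring oxygen would cost the product a little more.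

What follows is electronic energy at ωB97M-V/def2-TZVP on geometries from B3LYP-D3(BJ)/def2-SVP in the gas phase, with each barrier counted from the separated molecules, wherever nothing else is named.

The endo transition state, with its reacting atoms in a ring of six, carries a barrier of 24.6 kcal/mol above the separated molecules, in electronic energy at ωB97M-V/def2-TZVP//B3LYP-D3(BJ)/def2-SVP in the gas phase. For the height of the climb, the blind forecast of 32.0 kcal/mol for the barrier in electronic energy above the separated molecules at ωB97M-V/def2-TZVP//B3LYP-D3(BJ)/def2-SVP in the gas phase proved 7.4 kcal/mol too high.

That same saddle point can be quoted in other kinds of energy. Zero-point energy is the vibrational energy a molecule keeps even at absolute zero. With that term in, the step shows a barrier of 27.0 kcal/mol above the separated molecules, in electronic energy with zero-point energy at ωB97M-V/def2-TZVP//B3LYP-D3(BJ)/def2-SVP in the gas phase. Enthalpy is the next kind, and it gives a barrier of 25.9 kcal/mol above the separated molecules, in enthalpy at ωB97M-V/def2-TZVP//B3LYP-D3(BJ)/def2-SVP in the gas phase. Free energy in its harmonic form comes to a barrier of 41.5 kcal/mol above the separated molecules, in free energy (harmonic, 1 atm) at ωB97M-V/def2-TZVP//B3LYP-D3(BJ)/def2-SVP in the gas phase. A separate treatment of the low modes gives a barrier of 42.4 kcal/mol above the separated molecules, in free energy (low modes after Grimme, 1 atm) at ωB97M-V/def2-TZVP//B3LYP-D3(BJ)/def2-SVP in the gas phase. The standard state is the last thing to vary, and the harmonic treatment then shows a barrier of 39.6 kcal/mol above the separated molecules, in free energy (harmonic, 1 M) at ωB97M-V/def2-TZVP//B3LYP-D3(BJ)/def2-SVP in the gas phase. The low-mode treatment on that same standard state shows a barrier of 40.5 kcal/mol above the separated molecules, in free energy (low modes after Grimme, 1 M) at ωB97M-V/def2-TZVP//B3LYP-D3(BJ)/def2-SVP in the gas phase.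

Where does the step lead? The path ends with a reaction energy of -18.1 kcal/mol between the minima at the two ends of the path, in electronic energy at ωB97M-V/def2-TZVP//B3LYP-D3(BJ)/def2-SVP in the gas phase. The calculation also returns a reaction energy of -14.8 kcal/mol between the minima at the two ends of the path, in electronic energy at B3LYP-D3(BJ)/def2-SVP in the gas phase. The separate molecules show a reaction energy of -27.0 kcal/mol between the separate, relaxed molecules of the two sides, in electronic energy at ωB97M-V/def2-TZVP//B3LYP-D3(BJ)/def2-SVP in the gas phase. The blind forecast of -18.0 kcal/mol for the reaction energy in electronic energy between the separate, relaxed molecules of the two sides at ωB97M-V/def2-TZVP//B3LYP-D3(BJ)/def2-SVP in the gas phase proved 9.0 kcal/mol too high.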